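I start with what is drawn. The diene is `C[C:4]1=[CH:8]C[CH:7]=[CH:2]1`, a five-membered ring with a methyl group on C4. C4 sits between C8 and C2. The partner is an aldehyde, `C[CH:5]=[O:6]` in the methyl member and `[O:6]=[CH:5]C(F)(F)F` in the trifluoromethyl member. The group that varies sits on C5 itself, an atom that gets a new bond. Everything else stays as it is.

Next, the bonds. C7-C5 forms. C8-O6 forms. C5-O6, C4-C8 and C2-C7 drop to single bonds. C2-C4 rises to a double bond. The reacting atoms make a ring of six atoms at the transition state, and both members are taken on the exo path.

What would one expect from the structures alone? The forecaster reasoned that a methyl group on the carbonyl carbon would donate weakly and would leave the empty orbital of the carbonyl group high. It reasoned that the trifluoromethyl group would pull that orbital down and would make C5 more positive. The forecaster expected the trifluoromethyl member to have the lower barrier, by a clear margin.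

I need a convention before any energy: unless something else is named, an energy here is an electronic energy at ωB97M-V/def2-TZVP on geometries from B3LYP-D3(BJ)/def2-SVP in the gas phase, and a barrier is counted from the separated molecules. On the order of the two barriers, the blind forecast that the trifluoromethyl member would have the lower barrier holds: the barrier in electronic energy above the separated molecules at ωB97M-V/def2-TZVP//B3LYP-D3(BJ)/def2-SVP in the gas phase for the trifluoromethyl member, 12.4 kcal/mol, is lower than that for the methyl member, 23.1 kcal/mol. Now the size of the gap. The blind forecast of 6.0 kcal/mol for the gap by which the trifluoromethyl member would lie below the other, both barriers taken in electronic energy above the separated molecules at ωB97M-V/def2-TZVP//B3LYP-D3(BJ)/def2-SVP in the gas phase, came out 4.7 kcal/mol too small. Stated from one member to the other, the barrier in electronic energy above the separated molecules at ωB97M-V/def2-TZVP//B3LYP-D3(BJ)/def2-SVP in the gas phase of the trifluoromethyl member lies 10.7 kcal/mol below that of the methyl member.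

I turn to the two transition states. A word on terms: the charges are IAO charges and the bond orders are of Wiberg's kind, in the IAO basis, at B3LYP-D3(BJ)/def2-SVP. The varied group is on C5. I ask about its bond C7-C5 and then about C8-O6. The calculation finds that at the transition state of the trifluoromethyl member, C8-O6 is less advanced than C7-C5. How evenly do the bonds change? Here the synchronicity at the transition state of the methyl member, 0.81, is larger than that at the transition state of the trifluoromethyl member, 0.75. As for C5 itself, the charge on C5 at the transition state of the trifluoromethyl member, 0.10 e, is more negative than that at the transition state of the methyl member, 0.16 e. Beyond that, the two members are about the same in the mean share of their change in bond order that the two forming bonds have made, the charge on C7, the charge on C8 and the charge on O6, all at the transition state. For the place along the path, the transition state is central in both members.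

Where does the step end? In the computed energies, the reaction energy in electronic energy between the separate, relaxed molecules of the two sides at ωB97M-V/def2-TZVP//B3LYP-D3(BJ)/def2-SVP in the gas phase for the methyl member, -11.5 kcal/mol, is higher than that for the trifluoromethyl member, -21.8 kcal/mol. I check the geometry's own level as well, where the barrier in electronic energy above the separated molecules at B3LYP-D3(BJ)/def2-SVP in the gas phase for the methyl member, 19.3 kcal/mol, is higher than that for the trifluoromethyl member, 7.4 kcal/mol.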